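`CO[C@@:8]1(CC#N)[CH:7]=[CH:2][C:9]1=O>>CO/[C:8](CC#N)=[CH:7]\[CH:2]=[C:9]=O`

`CO[C@@:8]1(C2CC2)[CH:7]=[CH:2][C:9]1=O>>CO/[C:8](C1CC1)=[CH:7]\[CH:2]=[C:9]=O`

The two reactions drawn here belong to one class: read from left to right, each is an electrocyclic ring opening of a cyclobutenone to a vinylketene.

One group separates the two starting materials, and it sits on C8: the cyanomethyl member carries a methylene bearing a cyano group there, the cyclopropyl member a cyclopropyl ring joined through one of its carbons. The rest of each drawing is shared. Each molecule is a four-membered carbon ring made of C8, C7, C2 and C9. C9 is the ketone carbon, C2 and C7 are joined by the ring's double bond, and C8 also holds a methoxy group. The same bonds change in both members. C9-C8, the ring bond between the ketone carbon and the carbon with the two substituents, breaks, and no new bond between atoms forms. C7-C8 rises to a double bond, C2-C7 drops to a single bond, and C9-C2 rises to a double bond. The varied group stands directly on C8, an atom of the breaking bond, and stays attached there. In the cyanomethyl member the methylene lies between the cyano group and C8. Each product is an open chain: C9 is the ketene carbon, double-bonded to its oxygen and to C2, and C8 is an alkene carbon bearing the methoxy group and the varied group.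

Which barrier is the lower is said only for gaps over 1.0 kcal/mol; both members' barriers are counted from the reactant at its lowest located minimum; the barriers are given in electronic energy, in the gas phase; both levels use one set of geometries, optimised at B3LYP-D3(BJ)/def2-SVP.

At B3LYP-D3(BJ)/def2-SVP one finds a barrier of 31.5 kcal/mol for the cyanomethyl member and of 30.0 kcal/mol for the cyclopropyl member, a gap of 1.5 kcal/mol with the cyclopropyl member as the lower.

The cyanomethyl member comes to a barrier of 36.3 kcal/mol at ωB97M-V/def2-TZVP, the cyclopropyl member to one of 35.1 kcal/mol; the gap is 1.2 kcal/mol, and the lower barrier is the cyclopropyl member's.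

The cyanomethyl member's barrier moves by +4.8 kcal/mol from B3LYP-D3(BJ)/def2-SVP to ωB97M-V/def2-TZVP, the cyclopropyl member's by +5.1 kcal/mol; with its sign, as the cyclopropyl member's barrier less the cyanomethyl member's, the gap reads -1.5 kcal/mol and then -1.2 kcal/mol: a move of 0.3 kcal/mol.

Among 350 counted pairs that 307 reactions of the class form, the sizes of the moves have these medians: 3.1 kcal/mol for a barrier, 0.5 kcal/mol for a gap; for eight of ten gaps the move is 0.9 kcal/mol or less; counted over the 237 pairs whose gap is called at B3LYP-D3(BJ)/def2-SVP: the same order at ωB97M-V/def2-TZVP in 192, the other order in none, too close to call in 45; this pair is among those counted.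

Turning to a further pair of the class, what the gap is at B3LYP-D3(BJ)/def2-SVP serves as the estimate at ωB97M-V/def2-TZVP, and eight of ten stay within 0.9 kcal/mol of that; a barrier by itself moves by 3.1 kcal/mol in the median, at least twice as far as a gap (0.5 kcal/mol); how true either level is lies outside these numbers.

Worked on this pair: a move of 0.3 kcal/mol, within the allowance of 0.9 kcal/mol; the order of the two holds, with the cyclopropyl member the lower at B3LYP-D3(BJ)/def2-SVP as at ωB97M-V/def2-TZVP.

How often such an estimate holds was counted on some computed cases of the class; for further cases it may hold less often.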